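The diene `C1CC12[CH:7]=[CH:2][CH:1]=[CH:5]2` is a five-membered ring whose ends, C7 and C5, both flank a spiro carbon, and that carbon also belongs to a cyclopropane ring. C7 and C5 each bear one hydrogen. C7 is double-bonded to C2, C1 is double-bonded to C5, and a single bond joins C2 and C1. The aldehyde `FC[CH:9]=[O:8]` carries a fluoromethyl group on its carbonyl carbon C9, and O8 is the carbonyl oxygen. The reaction as drawn is `C1CC12[CH:7]=[CH:2][CH:1]=[CH:5]2.FC[CH:9]=[O:8]>>FC[C@@H:9]1[C@H:7]2C3(CC3)[C@H:5]([CH:1]=[CH:2]2)[O:8]1`. Two bonds form, C7-C9 and C5-O8. In the drawing, C9-O8 drops to a single bond, C7-C2 and C1-C5 each drop to a single bond, and C2-C1 rises to a double bond. The product holds a new six-membered ring of C7, C2, C1, C5, O8 and C9, and the spiro carbon links C5 and C7 across it with its cyclopropane ring intact.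

The same two molecules can meet in two ways. Both ways make the same two bonds, and they go by the names endo and exo: the endo path ends in `FC[C@H:9]1[O:8][C@H:5]2[CH:1]=[CH:2][C@@H:7]1C21CC1`, the exo path in `FC[C@H:9]1[O:8][C@@H:5]2[CH:1]=[CH:2][C@H:7]1C21CC1`. These two products differ in the relative configuration at C9 against C5 and C7.

The forecaster reasoned that the fluoromethyl group would offer no pi system to the endo arrangement, and that such a saturated group would leave the two paths close together. The forecaster argued that the bridge would break this near-tie. It pictured the cyclopropane carbons projecting outward from the bridge, and it expected an exo substituent on C9 to approach that region during bond formation to C7. The endo position should face only the remaining alkene. A favourable electrostatic contact of the polarised carbon-fluorine bond with that alkene might add a small nudge. The forecaster expected that the endo path would have the lower barrier, and it expected a gap beyond the near-tie of saturated substituents.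

Here the level is ωB97M-V/def2-TZVP//B3LYP-D3(BJ)/def2-SVP in the gas phase, energies are told in electronic energy and a barrier is measured from the separated molecules, save where something else is named. On the order of the two barriers, the blind forecast that the endo path would have the lower barrier holds: the barrier in electronic energy above the separated molecules at ωB97M-V/def2-TZVP//B3LYP-D3(BJ)/def2-SVP in the gas phase on the endo path, 18.4 kcal/mol, is lower than that on the exo path, 21.0 kcal/mol. The blind forecast of 1.5 kcal/mol for the gap by which the endo path would lie below the other, both barriers taken in electronic energy above the separated molecules at ωB97M-V/def2-TZVP//B3LYP-D3(BJ)/def2-SVP in the gas phase, came out 1.1 kcal/mol too small, which counts as a hit.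

In the computed profiles, the barrier in electronic energy above the separated molecules at ωB97M-V/def2-TZVP//B3LYP-D3(BJ)/def2-SVP in the gas phase of the exo path lies 2.6 kcal/mol above that of the endo path, and the endo path is favoured over the exo path, of the paths computed.

At each transition state the reacting atoms form a ring of six atoms, with the endo shape on one path and the exo shape on the other. By bond order is meant the Wiberg bond order in the IAO basis, at B3LYP-D3(BJ)/def2-SVP. Where do these saddle points stand between the starting molecules and the products? The transition state is central in both paths. Which of the two new bonds has come further at each saddle point? At the endo transition state, C5-O8 is less advanced than C7-C9, and at the exo transition state, C7-C9 is further along than C5-O8. Setting the two paths side by side, the two paths are about the same in the mean share of their change in bond order that the two forming bonds have made, the share of its change in bond order that C7-C9 has made, the share of its change in bond order that C5-O8 has made and the synchronicity, all at the transition state.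

What of the products, measured against the starting molecules? The reaction energy in electronic energy between the separate, relaxed molecules of the two sides at ωB97M-V/def2-TZVP//B3LYP-D3(BJ)/def2-SVP in the gas phase on the endo path, -10.9 kcal/mol, and that on the exo path, -10.6 kcal/mol, are about the same.

One further comparison uses the method of the geometry optimisation itself. The barrier in electronic energy above the separated molecules at B3LYP-D3(BJ)/def2-SVP in the gas phase on the endo path, 14.6 kcal/mol, is lower than that on the exo path, 16.3 kcal/mol.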